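A: The forecaster reasoned that this was a Curtius-type rearrangement, an acyl azide becoming an isocyanate with loss of dinitrogen.

B: What exactly is drawn?

A: The step is `CCC[C@@H:6](C)[C:4](=O)[N:7]=[N+:1]=[N-:9]>>CCC[C@@H:6](C)[N:7]=[C:4]=O.[N:1]#[N:9]`. C4 is the carbonyl carbon. C6 is the stereocentre bearing a methyl and a propyl chain, and the azide chain on C4 runs N7, N1, N9. C6-N7 forms, while C6-C4 and N7-N1 break, and N1 and N9 leave as dinitrogen.

B: How did the forecaster picture that motion?

A: It reasoned that C6 would slide from C4 onto N7 in one concerted motion. It also thought that migration and nitrogen loss would assist each other.

B: And the height of the barrier?

A: The forecaster argued that a strong carbon-carbon sigma bond would have to be largely broken in the transition state. It assumed that the azide nitrogen-nitrogen bond would have to stretch there too. The forecaster judged the figure with the secondary migrating carbon in mind.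

B: What did it want from the two breaking bonds at the saddle point?

A: The forecaster expected C6-C4 to be elongated but unsevered, with C6 bridged between C4 and N7. It expected N7-N1 to be stretched moderately, since dinitrogen should depart in concert with migration.

B: And the transition state as a whole?

A: The forecaster reasoned that both cleavages would be incomplete and would balance the strong exothermicity, and it concluded that the transition state would be central.

B: Now the calculation. What are the energies counted from?

A: For the energies, barriers are counted from the reactant at its lowest located minimum; unless something else is named they are given in electronic energy, in the gas phase, at ωB97M-V/def2-TZVP//B3LYP-D3(BJ)/def2-SVP. The calculation gives a -53.8 kcal/mol reaction energy in electronic energy between the separate, relaxed molecules of the two sides at ωB97M-V/def2-TZVP//B3LYP-D3(BJ)/def2-SVP in the gas phase.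

B: How high is the climb to the saddle point?

A: In the calculation, the barrier in electronic energy above the reactant at its lowest located minimum in the gas phase, always with the saddle point and the minima on both sides as optimised at B3LYP-D3(BJ)/def2-SVP, comes to 34.1 kcal/mol at B3LYP-D3(BJ)/def2-SVP, 29.4 kcal/mol at B3LYP-D3(BJ)/6-31G(d), 28.3 kcal/mol at M06-2X/6-311+G(d,p), 39.2 kcal/mol at PBE0-D3(BJ)/def2-SVP and 26.2 kcal/mol at ωB97M-V/def2-TZVP. The blind forecast of 28.0 kcal/mol for the barrier in electronic energy above the reactant at its lowest located minimum at ωB97M-V/def2-TZVP//B3LYP-D3(BJ)/def2-SVP in the gas phase came out 1.8 kcal/mol too high, which counts as a hit.

B: Take the carbon-carbon bond next. What are its distances?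

A: The optimised structures have a C6-C4 distance of 1.52 Å at the reactant end of the path and a C6-C4 distance of 1.60 Å at the transition state. The forecast of 1.90 Å for C6-C4 came out 0.30 Å too long.

B: And the bond between the nitrogens?

A: Along the path the computed values are an N7-N1 distance of 1.24 Å at the reactant end of the path and an N7-N1 distance of 1.79 Å at the transition state. The forecast of 1.60 Å for N7-N1 came out 0.19 Å too short.

B: What about the contact between the migrating carbon and the nitrogen?

A: For that pair the computed path has a C6-N7 distance of 2.20 Å and a C6-N7 distance of 1.45 Å at the product end of the path. One convention is needed for the electronic side: by bond order is meant the Wiberg bond order in the IAO basis, by charge the IAO charge, at B3LYP-D3(BJ)/def2-SVP.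

B: What does the saddle point's motion look like?

A: The saddle point has a single imaginary frequency of 552i cm-1, and N7-N1 makes up 75% of the stretching of the three forming and breaking bonds in the imaginary mode. In the computed profile, the path has a single stage.

B: And the charge on N1, the atom that leaves with N9?

A: The calculation places N1 with a charge of 0.36 e at the reactant end of the path beside N1 with a charge of 0.14 e at the transition state.

B: How far has each bond come at the saddle point?

A: On the nitrogen side, N7-N1 has made 66% of its change in bond order. At the carbon end, C6-C4 has made 21% of its change in bond order, and C6-N7 has made 15% of its change in bond order. The three forming and breaking bonds have made 34% of their change in bond order on average. The blind forecast that the transition state would be central does not hold: the transition state is early.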